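On seeing `C=C1OC=C(N)N1C` drawn next to `C=C1OC1/C(N)=N/C`, the forecaster thought of a ring contraction. A five-membered ring holding one oxygen and one nitrogen goes to a three-membered ring holding the oxygen, and a chain with an amino group and a methylated nitrogen hangs off it. With labels the step is `C=[C:7]1O[CH:5]=[C:2](N)[N:1]1C>>C=[C:7]1O[CH:5]1/[C:2](N)=[N:1]/C`. C7 carries the methylene group outside the ring and is bonded to the ring oxygen and to N1. N1-C7 breaks. C7-C5 forms. As drawn, N1-C2 rises to a double bond. C2-C5 drops to a single bond. The four reacting atoms N1, C2, C5 and C7 make up the ring at the saddle point.

The forecaster reasoned that this is a shift of a carbon from one end of a three-atom unit to the other, and it reasoned that such a shift should be poorly allowed by the orbitals. The forecaster pictured N1 leaving C7 while C5 would already be closing in on it. The forecaster judged the small-ring product to be costly in energy, so the step should run against the energy. The forecaster inferred that the saddle point should lie late, with a shape close to the product. The forecaster concluded that the new bond should already be fairly short there. It reasoned that the departing nitrogen could not move away very much, so the breaking bond should be stretched only moderately. The forecaster argued that a disfavoured shift and a costly product with nothing to pay for them should give a high barrier.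

Now to the optimised saddle point, which has a single imaginary frequency of 648i cm-1. The new bond is found with C7-C5 at 1.73 Å at the transition state. The forecast of 2.00 Å for C7-C5 was 0.27 Å too long. For the bond to nitrogen the geometry shows N1-C7 at 1.94 Å, against N1-C7 at 1.39 Å at the reactant end of the path. On that distance, the blind forecast of 2.05 Å for N1-C7 at the transition state was 0.11 Å too long, which counts as a hit.

How far have the two bonds come? A word on the bookkeeping: the charges are IAO charges and the bond orders are of Wiberg's kind, in the IAO basis, at B3LYP-D3(BJ)/def2-SVP. By that count, C7-C5 has covered 55% of the way to its product bond order at the transition state, and N1-C7 has covered 62% of the way to its product bond order. Across the pair, the two forming and breaking bonds have made 58% of their change in bond order on average. As for where the saddle point lies, the blind forecast that the transition state would be late does not hold: the saddle point is central.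

That leaves the energies, and the convention comes with them: unless something else is named, an energy here is an electronic energy at ωB97M-V/def2-TZVP on geometries from B3LYP-D3(BJ)/def2-SVP in the gas phase, and a barrier is counted from the minimum at the reactant end of the path. Between the two ends the calculation finds a reaction energy in electronic energy between the minima at the two ends of the path at ωB97M-V/def2-TZVP//B3LYP-D3(BJ)/def2-SVP in the gas phase that comes to 18.2 kcal/mol. The climb to the saddle point comes out as a barrier of 74.0 kcal/mol in electronic energy above the minimum at the reactant end of the path at ωB97M-V/def2-TZVP//B3LYP-D3(BJ)/def2-SVP in the gas phase. The blind forecast of 55.0 kcal/mol for the barrier in electronic energy above the minimum at the reactant end of the path at ωB97M-V/def2-TZVP//B3LYP-D3(BJ)/def2-SVP in the gas phase was 19.0 kcal/mol too low.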